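`C[Si](C)(C)[N:5]=[N+:6]=[N-:8].N#C[C:3](C#N)=[CH2:9]`

The ring in which the bonds change has five atoms, N5, N6 and N8 of the azide and C3 and C9 of the alkene, in the reaction `C[Si](C)(C)[N:5]=[N+:6]=[N-:8].N#C[C:3](C#N)=[CH2:9]>>C[Si](C)(C)[N:5]1[N:6]=[N:8][CH2:9][C:3]1(C#N)C#N`. The azide is trimethylsilyl azide, a chain of three nitrogen atoms with the silicon of the trimethylsilyl group on the end atom N5. It is drawn with a formal positive charge on the middle atom N6 and a formal negative charge on the other end atom, N8. In the alkene, a double bond joins C3 and C9. C3 carries two cyano groups, and C9 is a methylene end with two hydrogens. Two bonds form, one at each end of the nitrogen chain: N5-C3 closes onto the carbon with the cyano groups, and N8-C9 closes onto the methylene end. N5-N6 drops to a single bond, and C3-C9 drops to a single bond. The product is a ring of five atoms with no formal charge on N6 or N8; N5 now bears silicon and two ring atoms, and C3 bears two cyano groups and two ring atoms.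

For this reaction's class there is a card (a summary in numbers, counted over reactions of one class), made from 31 reactions that we computed ourselves; as drawn, each is a 1,3-dipolar cycloaddition of an azide to an alkene; all of them pair an azide with 1,1-dicyanoethene or a 1,1-disubstituted alkene; where a reaction has more than one path, the card counts the one that bonds the substituted carbon of the alkene to the substituted nitrogen of the azide. A barrier counts from the separated molecules; all energies are electronic, at ωB97M-V/def2-TZVP//B3LYP-D3(BJ)/def2-SVP in the gas phase. Half of the card's barriers lie under 17.8 kcal/mol, half over it; the middle eight tenths reach from 16.0 kcal/mol to 20.4 kcal/mol. Estimating each member by the median of all the others gives a mean absolute error of 1.3 kcal/mol, and 77% of the members come out within two kcal/mol. Estimated from the other members alone, this reaction's barrier is 17.8 kcal/mol. Computed for this reaction itself, the barrier is 17.3 kcal/mol. This reaction's barrier falls inside the span of eight of ten of the card's barriers. By 0.5 kcal/mol the estimate is too high: a miss smaller than the card's mean error, 1.3 kcal/mol. At the saddle point, the card has N5-C3 between 2.17 Å and 2.32 Å in eight of ten reactions and estimates 2.20 Å; calculated: 2.23 Å; the card has N8-C9 between 1.88 Å and 2.10 Å in eight of ten reactions and estimates 2.02 Å; calculated: 1.84 Å. Which of the two forming bonds is the longer, the estimate has right: N5-C3.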